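In `F[C:6]([CH:7]=[CH2:4])=[CH2:8].CO/[CH:1]=[CH:3]/C#N>>CO[C@H:1]1[CH2:4][CH:7]=[C:6](F)[CH2:8][C@@H:3]1C#N` two carbon-carbon bonds have to be made and none breaks outright: C4-C1 forms between a diene end and the methoxy-bearing alkene carbon, and C8-C3 forms between the other diene end and the cyano-bearing alkene carbon. At the same six carbons, C4-C7 drops to a single bond, C6-C8 drops to a single bond, C1-C3 drops to a single bond, and C7-C6 rises to a double bond. The diene is an open chain of four carbons whose ends, C4 and C8, are methylene groups; a fluorine atom sits on the inner carbon C6, next to C8, and the inner carbon C7 carries a hydrogen. The dienophile is an alkene with one hydrogen on each of C1 and C3, a methoxy group on C1 and a cyano group on C3, the two groups trans across the double bond as drawn. The path is the endo one, with the cyano group as reference. The product has a new ring of six carbon atoms, in which C4 and C8 are methylene groups and C6 keeps its fluorine on the new double bond. 51 reactions that we have computed ourselves make up a card (a summary in numbers, counted over reactions of one class) of this reaction's class: each is, as drawn, a Diels-Alder reaction; they all pair a 2-substituted open-chain diene with an (E)-1,2-disubstituted alkene; where a reaction has more than one path, the card counts the one that puts the dienophile's carbonyl, cyano or nitro group on its double bond endo (under the diene, towards its two inner carbons) and places the carbon that bears it 1,3 to the diene's substituted carbon on the new ring. All energies here are electronic, at ωB97M-V/def2-TZVP//B3LYP-D3(BJ)/def2-SVP in the gas phase, and a barrier is measured from the separated molecules. The card's barriers have a median of 19.3 kcal/mol; eight of ten lie between 15.4 kcal/mol and 24.9 kcal/mol. Tried on its own members, each left out in turn, the median of the others misses the calculated barrier by 2.8 kcal/mol on the mean; 41% of these estimates lie within two kcal/mol. For this reaction the estimate, the median of the other members, is 19.2 kcal/mol. Computed, this reaction's barrier comes to 27.5 kcal/mol. Against the card's middle eight tenths this barrier lies over the span's upper end. By 8.3 kcal/mol the estimate is too low: a miss larger than the card's mean error, 2.8 kcal/mol. The card tells the two forming bonds by their length: in each of its reactions the shorter one and the longer one; at the saddle point, for the shorter forming bond (C8-C3 here) the card's middle eight tenths run from 2.08 Å to 2.22 Å, the card's estimate is 2.16 Å, the calculated length 2.22 Å; for the longer forming bond (C4-C1 here) the card's middle eight tenths run from 2.25 Å to 2.47 Å, the card's estimate is 2.33 Å, the calculated length 2.24 Å.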